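I start with the drawn structures. The diene is `[CH2:1]=[CH:8][C:7](=[CH2:6])Cl`, four carbons in a row, with chlorine on the inner carbon C7. Its ends are the methylene carbons C1 and C6. The other partner is `O=C1CC[CH:2]=[C:4]1Br`, a five-membered ring ketone. Its ring double bond joins C2 and C4. C4 bears the bromine and sits next to the carbonyl carbon. C2 sits one position further out.

Now the bookkeeping. C1-C4 forms. C6-C2 forms. C8-C7 rises to a double bond. C1-C8 drops to a single bond, C7-C6 drops to a single bond, and C4-C2 drops to a single bond. The reacting atoms make a ring of six at the transition state, and the approach is exo. The product is `O=C1CC[C@@H]2CC(Cl)=CC[C@]12Br`.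

What would one guess without any computer? The forecaster reasoned that the carbonyl group helps the ring alkene react. It thought that the bromine on C4 gets in the way of the incoming C1 and should push the barrier up somewhat. The chlorine was expected to damp the diene slightly. For the reaction energy, the forecaster argued that trading three pi bonds for two sigma bonds and one pi bond should release a lot. It expected the new bromine-bearing quaternary carbon and the fused bicycle to take part of that release back.

Now I need an energy, and a convention comes with it: energies are given in electronic energy at ωB97M-V/def2-TZVP//B3LYP-D3(BJ)/def2-SVP in the gas phase, unless something else is named, and a barrier is counted from the separated molecules. For this saddle point the calculation finds a barrier of 21.5 kcal/mol in electronic energy above the separated molecules at ωB97M-V/def2-TZVP//B3LYP-D3(BJ)/def2-SVP in the gas phase. On the height of the climb, the blind forecast of 22.0 kcal/mol for the barrier in electronic energy above the separated molecules at ωB97M-V/def2-TZVP//B3LYP-D3(BJ)/def2-SVP in the gas phase lies 0.5 kcal/mol over the calculated value and counts as a hit. The overall change comes out as a -45.4 kcal/mol reaction energy in electronic energy between the separate, relaxed molecules of the two sides at ωB97M-V/def2-TZVP//B3LYP-D3(BJ)/def2-SVP in the gas phase. The blind forecast of -34.0 kcal/mol for the reaction energy in electronic energy between the separate, relaxed molecules of the two sides at ωB97M-V/def2-TZVP//B3LYP-D3(BJ)/def2-SVP in the gas phase lies 11.4 kcal/mol over the calculated value.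

Next question: from where do I count? The two partners can settle into a complex, and that is a second zero. Counting from there I get a barrier of 25.8 kcal/mol in electronic energy above the complex of the two partners at ωB97M-V/def2-TZVP//B3LYP-D3(BJ)/def2-SVP in the gas phase.

Then the level of theory, with the geometries kept fixed. Side by side, the barrier in electronic energy above the separated molecules in the gas phase, always with the saddle point and the minima on both sides as optimised at B3LYP-D3(BJ)/def2-SVP, comes to 14.7 kcal/mol at B3LYP-D3(BJ)/def2-SVP, 14.4 kcal/mol at B3LYP-D3(BJ)/6-31G(d), 18.4 kcal/mol at B3LYP-D3(BJ)/def2-TZVP, 21.1 kcal/mol at M06-2X/def2-TZVP and 21.5 kcal/mol at ωB97M-V/def2-TZVP. Measured from the geometry's own level, set against B3LYP-D3(BJ)/def2-SVP, B3LYP-D3(BJ)/def2-TZVP//B3LYP-D3(BJ)/def2-SVP raises the barrier, counted from the separated molecules, by 3.6 kcal/mol, both in electronic energy in the gas phase. With another functional, set against B3LYP-D3(BJ)/def2-SVP, M06-2X/def2-TZVP//B3LYP-D3(BJ)/def2-SVP raises the barrier, counted from the separated molecules, by 6.3 kcal/mol, both in electronic energy in the gas phase.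

The medium closes my list. For the polar solvent, going from the gas phase to the SMD (solvation model based on density) continuum model of acetonitrile at B3LYP-D3(BJ)/def2-SVP, in electronic energy, moves the barrier, counted from the separated molecules, by 0.5 kcal/mol, which counts as about the same. For the other one, going from the gas phase to the SMD (solvation model based on density) continuum model of toluene at B3LYP-D3(BJ)/def2-SVP, in electronic energy, moves the barrier, counted from the separated molecules, by 0.4 kcal/mol, which counts as about the same.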